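At the reactant end of the path, before any bond has started to change, there are two separate molecules and no bond joins them. The step as drawn is `N#C[C:6]#[N+:3][O-:4].O=C[C:8](Br)=[CH2:1]>>N#C[C:6]1=[N:3][O:4][CH2:1][C@@:8]1(Br)C=O`. As drawn, from left to right, this step is a 1,3-dipolar cycloaddition of a nitrile oxide to an alkene.

What is the first partner? It is the nitrile oxide `N#C[C:6]#[N+:3][O-:4]`. Its atoms run in an unbranched chain: the cyano group, then C6, then N3, then O4. C6 is triple-bonded to N3 and has the cyano group as its one substituent. N3 bears a formal positive charge and O4 a formal negative charge, and a single bond connects the two. C6 and O4 are the two ends of this chain that react.

What is the second partner? It is the alkene `[CH2:1]=[C:8](Br)C=O`, with a double bond between C8 and C1. C1 is a methylene end with two hydrogens and no other substituent. C8 has no hydrogen: it bears a bromine atom and a formyl group, so the carbonyl stands right beside a reacting carbon.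

Which atoms meet? Two bonds form, and each joins an end of the nitrile oxide to a carbon of the alkene. C6-C8 is a new bond, linking the cyano-bearing carbon to the carbon with bromine and the formyl group. O4-C1 is the other new bond, linking oxygen to the methylene end.

What happens to the bonds already there? No link between two atoms is lost. C8-C1 drops to a single bond. C6-N3, triple in the nitrile oxide, is drawn as a double bond in the product.

What does the product look like? It is `N#C[C:6]1=[N:3][O:4][CH2:1][C@@:8]1(Br)C=O`, with a five-membered ring that runs C6, N3, O4, C1, C8 and back to C6. The formal charges on N3 and O4 are gone. C6 still bears the cyano group. C8 is now bonded to bromine, the formyl carbon, C1 and C6, and it is drawn with one definite configuration.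

What shape does the step pass through? At the saddle point the reacting atoms form a ring of five atoms, and the carbonyl of the formyl group is s-cis to the reacting C8-C1 double bond.

Counted from the complex of the two partners, the energies are electronic, at B3LYP-D3(BJ)/def2-SVP in the gas phase; how far a bond has come is measured by the share made of its change in Wiberg bond order from end to end of the path. This step's barrier is 16.5 kcal/mol and its reaction energy -33.2 kcal/mol. At the saddle point C6-C8 measures 2.25 Å (bond order 0.27) and O4-C1 measures 2.16 Å (bond order 0.29). 29%: so far, on the mean, the two forming bonds have come at the saddle point; over 1,461 steps of the class, computed alike, the median is 26%, and the middle eight tenths run from 21% to 31%: this step lies inside that span. Cut in two at their median reaction energy, -34.6 kcal/mol, these steps part so: the more downhill half has its saddle points at a median of 24%, the other half at 29%: in this class the bonds have come less far at the saddle points of the more downhill steps; this step is of the less downhill half. Beside two other classes computed alike, from the most downhill on, each with its median reaction energy and the median of how far the bonds have come at its saddle points: this step's class, 1,461 steps: -34.6 kcal/mol, 26%; a four-electron ring opening of a 2H-oxete, 209 steps: -27.6 kcal/mol, 48%; a [1,7]-sigmatropic hydrogen shift, 67 steps: -3.7 kcal/mol, 49%. A next step of this step's class has 5 points to allow for around the class's median: eight of ten or more of its steps keep within that; less far the more downhill that next step is. For steps of this kind the more reliable ωB97M-V/def2-TZVP puts the reaction energy about 10 kcal/mol lower than B3LYP-D3(BJ)/def2-SVP does, which would make it about -43 kcal/mol for this step. At ωB97M-V/def2-TZVP the median reaction energy for this step's class would be about -45 kcal/mol in place of -34.6 kcal/mol.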